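For `COCC[C:2][O:7]C.C[SiH3:9]>>COCC[C@@H:2]([O:7]C)[SiH2:9]C`, the bonds to be made are C2-Si9 and C2-H9, and the bond to be broken is Si9-H9. As drawn, from left to right, this step is an insertion of a singlet carbene into the Si-H bond of a hydrosilane. The carbene is the left-hand molecule: C2 carries two substituents, O7 of a methoxy group and a chain of two methylene groups that ends in a second methoxy group. The hydrosilane is methylsilane, whose Si9 bears one methyl group and three hydrogens, H9 among them. On the product side, H9 passes from Si9 to C2, and C2 has four substituents: the former H9, Si9, O7 and the methylene chain. Si9 there bears the methyl group, two hydrogens and C2. The product is one molecule, and C2 in it is a stereocentre, drawn with one defined configuration. All energies are electronic energies in the gas phase; by reaction energy is meant the difference between the separate, relaxed molecules of the two sides; one set of geometries, optimised at B3LYP-D3(BJ)/def2-SVP, serves both levels. This step's reaction energy reads -69.2 kcal/mol at B3LYP-D3(BJ)/def2-SVP and -66.2 kcal/mol at ωB97M-V/def2-TZVP, a shift of +3.0 kcal/mol. Among the 39 steps counted for this class, the shift has its median at +2.9 kcal/mol; +1.6 kcal/mol to +3.8 kcal/mol holds eight of ten; this step is among those counted and lies inside that span. With a further step of this class in hand, add 2.9 kcal/mol to its reaction energy at B3LYP-D3(BJ)/def2-SVP to estimate the one at ωB97M-V/def2-TZVP, usually to within 1.3 kcal/mol, that span's farthest reach from its median; what the margin covers is the shift's spread among the counted steps, not the error of either level. This step by the rule: -69.2 kcal/mol plus 2.9 kcal/mol comes to -66.3 kcal/mol; at ωB97M-V/def2-TZVP the calculation gives -66.2 kcal/mol; the difference, 0.1 kcal/mol, is inside the margin.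

How often such an estimate holds was counted on some computed cases of the class; for further cases it may hold less often.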